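Which bonds have to change in `C[CH:2]=[CH2:7].N[C:6](=O)[CH2:3]C(=O)O>>C[CH:2]([C:6](N)=O)[CH2:7][CH2:3]C(=O)O`, what sits at the reacting atoms, and how large is the barrier of this step?

C2-C6 and C3-C7 have to form, C3-C6 has to break, and C2-C7 drops to a single bond. A class means here the same pattern of bonds that form, break or change their order, between the same elements; its members are steps of two public data sets, computed anew.

One reactant is propene, whose double bond joins C2 and C7. C2 is the inner carbon of that double bond and bears the methyl group and one hydrogen. C7 is the terminal carbon and bears two hydrogens. The other reactant is a chain of three carbons with an amide group at one end and a carboxylic acid group at the other. C6 is the carbonyl carbon of the amide group: it bears the carbonyl oxygen and the amino group, and its third neighbour is C3. C3 is the methylene carbon of the chain, with two hydrogens, and it joins C6 to the carbon of the acid group. All four reacting atoms are carbon atoms, and none of the hydrogens on them changes place. The oxygen and nitrogen atoms keep their bonds as drawn.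

At the saddle point the reacting atoms C2, C6, C3 and C7 form a ring of four atoms.

The product is a single open chain in which the two former alkene carbons stand between C6 and C3. Through the new bonds, C2 now bears the amide group beside its methyl group and hydrogen, and C7 now bears the methylene carbon C3, which keeps the acid group.

Geometries from B3LYP-D3(BJ)/def2-SVP; on them electronic energies in the gas phase, barriers from the separated molecules. This step's barrier reads 84.9 kcal/mol at M06-2X/def2-TZVP and 86.0 kcal/mol at ωB97M-V/def2-TZVP, a move by +1.1 kcal/mol. In its class, 189 steps computed alike, the same change comes to +0.1 kcal/mol in the median and to between -1.0 kcal/mol and +1.5 kcal/mol in eight of ten: this step lies inside that span. A small median move, +0.1 kcal/mol: what counts on a next step of this class computed alike is the allowance, 1.4 kcal/mol around the barrier at M06-2X/def2-TZVP with the median added: it held in eight of ten or more of these steps. For this step the sum is 85.0 kcal/mol and the barrier at ωB97M-V/def2-TZVP 86.0 kcal/mol: 1.0 kcal/mol apart, within the allowance; without the median added the miss is 1.1 kcal/mol; this step is one of the 189 steps counted.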